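The bond to make and the bond to break can be read off `CC(=O)Oc1cc[c:1]([O:7]/[C:5](C(F)(F)F)=[N:2]/C)cc1>>CC(=O)Oc1cc[c:1]([N:2](C)[C:5](C(F)(F)F)=[O:7])cc1`: C1-N2 forms and C1-O7 breaks.

As drawn, from left to right, this step is a Chapman rearrangement.

What is the reactant? It is a neutral aryl imidate built on one benzene ring. C1 is the ring carbon that bears O7, and O7 links the ring to C5. C5 has three partners: O7, N2 through a double bond, and the carbon of a trifluoromethyl group. N2 bears a methyl group in addition to C5.

What else stands on the ring? An acetoxy group sits on the ring carbon para to C1, joined through its own oxygen. Both ring carbons next to C1 carry hydrogen alone, so the ring has no further substituent near the reacting carbon. The acetoxy group appears unchanged on both sides of the arrow, and so does the trifluoromethyl group.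

Which atoms take part? Four labelled atoms form a chain that runs from C1 through O7 and C5 to N2. The two ends of this chain are the atoms joined by the new bond.

What happens between the middle atoms of the chain? O7-C5 rises to a double bond, and C5-N2 drops to a single bond. One bond forms, one breaks and two change their order. One molecule enters the step and one leaves it, with the same atoms, so the two are isomers.

What is new in the product? It is a tertiary amide: N2 now bears the aryl ring, and O7 is a carbonyl oxygen on C5.

Both barriers are electronic energies in the gas phase, counted from the reactant at its lowest located minimum, on geometries from B3LYP-D3(BJ)/def2-SVP.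

Between M06-2X/def2-TZVP and ωB97M-V/def2-TZVP this step's barrier moves by -4.1 kcal/mol: from 48.2 kcal/mol to 44.1 kcal/mol.

Its class, 117 steps computed alike, has a median of -3.1 kcal/mol for that change, with eight of ten from -3.9 kcal/mol to -2.7 kcal/mol: this step lies under the lower end of that span.

For a next step of this class computed alike: add the class's median to the barrier at M06-2X/def2-TZVP and allow for 0.8 kcal/mol: in eight of ten or more of these steps the sum lay that near the barrier at ωB97M-V/def2-TZVP.

For this step the sum is 45.1 kcal/mol and the barrier at ωB97M-V/def2-TZVP 44.1 kcal/mol: 1.0 kcal/mol apart, outside the allowance; with nothing added the two barriers lie 4.1 kcal/mol apart; this step is itself among the 117 steps counted.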